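How high is the barrier for this step? Begin with the drawing, a cobalt hydride alkene complex: `[CoH:6]<-1(<-[P:5](c2ccccc2)(c2ccccc2)c2ccccc2)(<-[C-:3]#[O+])(<-[C-]#[O+])<-[CH2:4]=[CH:1]1[C@@H](n1cncc1)c1ccc(cc1)-c1ccc(cc1)F>>[Co:6](<-[C-:3]#[O+])(<-[P:5](c1ccccc1)(c1ccccc1)c1ccccc1)([CH2:4][CH2:1][C@H](c1ccc(-c2ccc(cc2)F)cc1)n1ccnc1)<-[C-]#[O+]`. The change drawn is an insertion of an alkene into a cobalt-hydrogen bond that gives the linear alkyl. At the start Co6 bears triphenylphosphine and two carbon monoxide ligands. Cobalt also carries the hydride H6 and the alkene, held side-on through C1 and C4. Only one of the carbonyl ligands bears a label, through its carbon C3. C1 is bonded to a stereocentre that carries an imidazole ring, attached through nitrogen, and a biphenyl group with fluorine on its outer ring. In the end drawing C4 is bonded to cobalt, and C1 carries the former H6 and the same side group. C1-H6 forms, and Co6-H6 and Co6-C1 pass into an agostic contact. Energies and geometries were produced by the neural network potential OrbMol v2; OrbMol v2 aims to copy ωB97M-V/def2-TZVPD, and a small network taught at this level on like steps corrected energies and geometries alike.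

The drawing leaves questions open. How does the alkene sit at the start, and where does the phosphine stand? The alkene starts lined up with the bond from Co6 to H6. At the start P5 stands opposite H6 on Co6, and at the end it still stands opposite H6. What stays on the metal at the end? At the end H6 and C1 are held by Co6 in an agostic contact that is not drawn. Are other arrangements of the ligands, other reactive groups or other spin states in play? One arrangement of the ligands was computed, and no other reactive group of the molecule was tested. The complex was taken as a singlet throughout.

Now follow the atoms through the three points. How far has the hydrogen travelled? C1-H6 is 1.62 Å in the transition state and 1.23 Å in the product form. Co6-H6 is 1.47 Å in the reactant form, 1.49 Å at the saddle point and 1.63 Å in the product form. Co6-C1 passes from 2.21 Å in the reactant form to 2.13 Å at the saddle and to 2.15 Å in the product form. What shape does the hydrogen bridge take at the saddle? The angle Co6-H6-C1 measures 87° at the transition state. What becomes of the alkene, and how does C4 settle on cobalt? C1-C4 moves from 1.36 Å in the reactant form to 1.40 Å in the transition structure and to 1.47 Å in the product form. At the saddle point Co6-C4 is 2.07 Å, in the product form 1.97 Å. Do the other ligands feel the change? Co6-P5 moves from 2.20 Å through 2.17 Å in the transition structure to 2.14 Å. In the reactant form Co6-C3 is 1.76 Å, at the saddle point 1.79 Å, in the product form 1.82 Å.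

That brings us back to the opening question. The measure is gas-phase electronic energy, from the first minimum. This step has a barrier that comes to 3.0 kcal/mol. The barrier belongs to a single initial conformer. And how do the two ends compare? The end minus the start is -0.3 kcal/mol, too little to call one the lower. Zero-point energy is left out of the electronic energies, while a hydrogen moves in this step. The drawing fixed which carbon ends on cobalt, and the calculation did not choose it.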